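`[H]/N=[C:2](\[CH:4]=[N:8]/[H])[CH:9](C)C`

The forecaster thought first of a single step in which N8 would close onto C2 while the isopropyl carbon C9 would shift to C4. It pictured C9 bridging the two carbons, and it pictured the nitrogen swinging in from the other side.

The drawn structures say this much. The reactant `[H]/N=[C:2](\[CH:4]=[N:8]/[H])[CH:9](C)C` is an open chain with two carbon-nitrogen double bonds side by side, and C9 is attached to C2. The product `[H]/N=[C:2]1\[NH:8][CH:4]1[CH:9](C)C` is a three-membered ring of C2, N8 and C4, with the other imine group outside the ring on C2 and with C9 now attached to C4. Between the two pictures C9-C4 forms, C2-N8 forms and C9-C2 breaks, while C4-N8 drops to a single bond. The four reacting atoms make a ring of four at the saddle point.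

On the cost, the forecaster reasoned that the conjugation of the two imine groups would be given up. It reasoned that a small ring with a double bond outside it at C2 should be a poor trade for that. The forecaster judged an alkyl group to be a reluctant migrating group, and it thought the bend of N8 toward C2 would be awkward. A high barrier was expected from these points. The forecaster argued that a transition state before a product of high energy should look like that product. It expected the ring to be largely closed there, with C2-N8 clearly short of a nonbonded contact. It expected C9-C2 to be stretched but within reach of both carbons.

Now the geometry of the saddle point. The calculation gives 1.93 Å for C9-C4 and 2.43 Å for C2-N8 and 2.32 Å for C9-C2 at the transition state. For what these distances mean as bonding, a convention is needed: the charges are IAO charges and the bond orders are of Wiberg's kind, in the IAO basis, at B3LYP-D3(BJ)/def2-SVP on the data set's geometries. On that footing the calculation finds C9-C4 with a bond order of 0.45 at the transition state, C2-N8 with a bond order of 0.25 and C9-C2 with a bond order of 0.28. The old imine bond shows up as C4-N8 with a bond order of 1.46. On how far each has come: C9-C2 stands at 72% of its change in bond order, and C9-C4 stands at 45% of its change in bond order. For the ring closure, C2-N8 stands at 20% of its change in bond order. Over the set, the three forming and breaking bonds have made 46% of their change in bond order on average. The calculation also gives a synchronicity of 0.71 at the transition state.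

The charges at the same geometry are the next thing to read. The calculation puts a charge of -0.63 e on N8 at the transition state and a charge of 0.20 e on C2. The migrating carbon carries a charge of -0.06 e on C9.

Then the energies, with their convention: what follows is electronic energy at B3LYP-D3/TZVP in the gas phase wherever nothing else is named, with each barrier counted from the reactant as the data set optimised it on its own. The saddle point and the energies, at B3LYP-D3/TZVP, come from the RGD1 data set, which assigned the saddle point to this reaction with a trained classifier and reports no path followed from it at a DFT level; ours, on the data set's geometries, are the bond orders and charges, at B3LYP-D3(BJ)/def2-SVP. The calculation gives a 78.5 kcal/mol barrier in electronic energy at B3LYP-D3/TZVP in the gas phase (above the reactant as the data set optimised it on its own). Between the two sides it gives a reaction energy of 20.8 kcal/mol in electronic energy at B3LYP-D3/TZVP in the gas phase (between the molecules of the two sides, each as the data set optimised it on its own). For the way back there is a reverse barrier in electronic energy at B3LYP-D3/TZVP in the gas phase (above the product as the data set optimised it on its own) that comes to 57.6 kcal/mol.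

That leaves the verdicts, item by item. On the height of the barrier: the blind forecast of 57.0 kcal/mol for the barrier in electronic energy at B3LYP-D3/TZVP in the gas phase (above the reactant as the data set optimised it on its own) lies 21.5 kcal/mol under the calculated value. On the ring-closing distance: the blind forecast of 1.70 Å for C2-N8 at the transition state is 0.73 Å shorter than the calculated value. On the breaking bond: the forecast of 2.00 Å for C9-C2 is 0.32 Å shorter than the calculated value. On the look of the saddle point: the blind forecast that the transition state would be late does not hold: this is a central transition state.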